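Look at what sits at the reacting atoms in `C[S:1](C)=O.CC(C)[C:9](=[O:2])[O:8][OH:5]>>C[S:1](C)(=O)=[O:5].CC(C)[C:9]([OH:2])=[O:8]`. S1 carries two methyl groups and one oxygen. On the other side, C9 carries an isopropyl group, a double bond to O2 and a single bond to O8; O8 is joined to O5, and O5 carries H5. As drawn, from left to right, this step is an oxidation of a sulfoxide to a sulfone by a peracid. The barrier is computed for the neutral sulfoxide and the neutral peracid in the gas phase, so it gives no rate, and this step alone does not show how a sulfoxide compares with its sulfide. What does S1 gain? S1-O5 forms, and S1 now bears two oxygens beside its two methyl groups. What does O5 give up? O5-O8 breaks and O5-H5 breaks, leaving O5 bonded to S1 alone. Where does H5 go? H5-O2 forms, on the oxygen drawn double to C9 in the peracid. And what happens at C9 itself? C9-O2 drops to a single bond and O8-C9 rises to a double bond. You now have a carboxylic acid, with O2 as its hydroxyl oxygen and O8, once part of the peroxide link, as its carbonyl oxygen. On geometries from B3LYP-D3(BJ)/def2-SVP throughout: electronic energies in the gas phase, with barriers from the separated molecules. From M06-2X/def2-TZVP to ωB97M-V/def2-TZVP this step's barrier goes from 20.9 kcal/mol to 17.8 kcal/mol: by -3.1 kcal/mol. That move has a median of -3.4 kcal/mol in its class (44 steps computed alike) and runs from -3.8 kcal/mol to -3.1 kcal/mol in eight of ten: this step lies at the upper edge of that span. For a next step of this class computed alike, add the class's median to its barrier at M06-2X/def2-TZVP and allow 0.4 kcal/mol either way for the barrier at ωB97M-V/def2-TZVP: in the class itself that held for eight of ten or more of the steps. If nothing is added, this step's barrier at M06-2X/def2-TZVP is 3.1 kcal/mol off the one at ωB97M-V/def2-TZVP; the sum with the median, 17.5 kcal/mol, is 0.3 kcal/mol off, within the allowance. This step belongs to the 44 steps counted.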